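Notes to self on the formaldehyde loss from `[H]/N=C(\N)OCOCC`. On seeing the structures, the forecaster thought of a group transfer around a closed loop of reacting atoms. The labelled reaction is `[H]/[N:5]=[C:1](\N)[O:2][CH2:4][O:7][CH2:3]C>>[O:7]=[CH2:4].C[CH2:3][NH:5][C:1](N)=[O:2]`. Reading it off the drawing: the ethyl carbon C3 sits on the ether oxygen O7, the methylene carbon C4 sits between O7 and O2, and O2 hangs on C1, which carries the imine nitrogen N5 and an amino group. C3-N5 forms, C3-O7 breaks and C4-O2 breaks. C4-O7 rises to a double bond, C1-O2 rises to a double bond, and C1-N5 drops to a single bond. The products are `C=O` and `CCNC(N)=O`. The reacting atoms form a ring of six at the transition state.

The forecast, kept short. The forecaster reasoned that a saturated carbon would have to be handed from one heteroatom to the other in something like a backside displacement. It reasoned that a tetrahedral carbon should find it hard to line up with both partners inside such a ring. The forecaster argued that two sigma bonds breaking in one event should make the climb costly. The amino group on C1 was thought to help by steadying positive character at C1, and the forecaster thought that it would make N5 a keener nucleophile. The ethyl group was expected to give some support to cationic character at the migrating carbon, but the forecaster judged that these aids would only soften the barrier. On geometry, both breaking bonds were expected to be strongly stretched at the saddle point. The forecaster pictured C3-O7 as the somewhat longer one, with C3 caught between O7 and N5. C4-O2 was expected to be slightly shorter, because the forecaster thought that the methylene carbon would already be flattening toward its carbonyl form. The forecaster reasoned that a strong driving force set against heavy bond reorganisation should put the saddle point near the middle of the path.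

Now the calculation, geometry to begin with. The ether bond to the ethyl carbon starts with C3-O7 at 1.43 Å at the reactant end of the path, and the optimised saddle point has C3-O7 at 2.13 Å at the transition state. For this bond, the forecast of 2.05 Å for C3-O7 came out 0.08 Å too short, which counts as a hit. The incoming partner is found with C3-N5 at 2.15 Å. The other breaking bond starts from C4-O2 at 1.43 Å at the reactant end of the path and reaches C4-O2 at 1.58 Å at the transition state. The forecast of 1.95 Å for C4-O2 came out 0.37 Å too long.

Next question: how far has each bond come? A convention for my later self: by bond order is meant the Wiberg bond order in the IAO basis, by charge the IAO charge, at B3LYP-D3(BJ)/def2-SVP. Around the migrating carbon, C3-O7 stands at 60% of its change in bond order at the transition state, and C3-N5 stands at 39% of its change in bond order. On the methylene side, C4-O2 stands at 26% of its change in bond order. As for the sequence, along the path C4-O2 lags behind C3-O7, and along the path the bonds change in one stage. The overall measure: on average the three forming and breaking bonds stand at 42% of their change in bond order at the transition state. Where the saddle point lies: the blind forecast that the transition state would be central holds: the saddle point is central.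

The vibration at the saddle point comes as a single imaginary frequency of 570i cm-1; within it, C3-N5 makes up 50% of the stretching of the three forming and breaking bonds in the imaginary mode, and C4-O2 makes up 10% of the stretching of the three forming and breaking bonds in the imaginary mode.

Finally the energies. Convention: energies are given in electronic energy at ωB97M-V/def2-TZVP//B3LYP-D3(BJ)/def2-SVP in the gas phase, unless something else is named, and a barrier is counted from the minimum at the reactant end of the path. From end to end the step has a reaction energy of -9.5 kcal/mol in electronic energy between the minima at the two ends of the path at ωB97M-V/def2-TZVP//B3LYP-D3(BJ)/def2-SVP in the gas phase. The climb is a barrier in electronic energy above the minimum at the reactant end of the path at ωB97M-V/def2-TZVP//B3LYP-D3(BJ)/def2-SVP in the gas phase that comes to 72.3 kcal/mol. Against that number, the blind forecast of 44.0 kcal/mol for the barrier in electronic energy above the minimum at the reactant end of the path at ωB97M-V/def2-TZVP//B3LYP-D3(BJ)/def2-SVP in the gas phase came out 28.3 kcal/mol too low.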